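Seeing `c1ccc(cc1)O[c:7]1ccc[c:2]([cH:6]1)C(=O)c1c[nH]c(OC)c(c1=O)OC.[CH3:1]>>c1(OC)c(OC)[nH]cc(c1=O)C(=O)[C:2]1C=CC=[C:7](Oc2ccccc2)[C@H:6]1[CH3:1]`, the forecaster thought of the ring.

In kind, the step is an addition of a small carbon radical to a carbon of a six-membered aromatic ring.

What would the attack at C6 do to that ring? The forecaster reasoned that the attack would leave a ring radical with its spin spread over C2 and C7. It argued that the unpaired electron should then reach both substituents. The forecaster judged the ketone carbonyl on C2 to be the strongest stabilisation available. It expected the phenoxy oxygen on C7 to add a smaller share through its lone pair. The forecaster assumed that polar effects would be small for a weakly nucleophilic methyl radical.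

What might stand against this? The forecaster thought that the two substituents beside C6 would exact some price. It reasoned that the long forming bond would keep that price small.

How high should the barrier be? The stabilisation at C2 should bring the electronic barrier slightly under that of the unsubstituted arene. The forecaster reasoned that two species combining into one would lose translational and rotational entropy, and that this loss would add to the free energy. The free energy barrier was thought to be the sum of those two parts.

How long should the new bond be? The forecaster reasoned that an exothermic addition should have an early transition state. It concluded that the forming C6-C1 bond should be long there, like those of other methyl additions to aromatic rings.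

The calculation now takes over. Numbers mean gas-phase free energy (low modes treated after Grimme, 1 atm and 298 K), measured from the separate molecules. The origin of both geometries and energies is a neural network potential named OrbMol v2.

How high is the climb? The addition comes out with a 16.5 kcal/mol barrier. The blind guess of 15.0 kcal/mol for the barrier lies 1.5 kcal/mol under the calculated value. The step also carries a -7.2 kcal/mol reaction energy, between the separate, relaxed molecules of the two sides. The barrier is that of one starting conformer.

What happens in the ring? The drawing has one new bond, C6-C1, and in the product C2-C6 and C7-C6 drop to single bonds. The computation returns a C2-C6 length of 1.39 Å in the path's first minimum, with C7-C6 measuring 1.38 Å at the start of the path. Next comes C2-C6 measuring 1.41 Å in the transition state, with a C7-C6 separation of 1.41 Å at the saddle. Then comes C2-C6 measuring 1.50 Å at the path's product end, with C7-C6 of length 1.50 Å at the product end of the path.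

What remains is the new bond. The optimised structures give C6-C1 at 1.55 Å at the path's product end and C6-C1 measuring 2.23 Å at the saddle. The forecast of 2.30 Å for C6-C1 is 0.07 Å longer than the calculated value. The potential was fitted to ωB97M-V with def2-TZVPD. To match DFT on similar steps, the energy of the separated reactants was raised by four tenths of a kcal/mol.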